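`C[Si](C)(C)[C:9]([CH2:6][O:2][CH:8]=[CH2:5])=[CH2:4]`

The ring of six atoms in which the bonds change runs C4, C9, C6, O2, C8, C5 and closes back on C4. The whole reaction, with these labels on the atoms, is `C[Si](C)(C)[C:9]([CH2:6][O:2][CH:8]=[CH2:5])=[CH2:4]>>C[Si](C)(C)[C:9](=[CH2:6])[CH2:4][CH2:5][CH:8]=[O:2]`.

The starting material is the ether `C=COCC(=C)[Si](C)(C)C`, labelled `C[Si](C)(C)[C:9]([CH2:6][O:2][CH:8]=[CH2:5])=[CH2:4]`. Its oxygen, O2, carries two carbon arms. One arm is a vinyl group: C8 is bonded to O2, carries one hydrogen, and is double-bonded to the methylene end C5. The other arm starts at the methylene carbon C6, which links O2 to C9. C9 is an alkene carbon, double-bonded to the methylene end C4, and it also carries the trimethylsilyl group through a carbon-silicon bond. That silyl group is the one substituent on the ring atoms; every other carbon of the ring bears hydrogen alone.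

In this step, a new carbon-carbon bond, C5-C4, forms between the two methylene ends, and O2-C6 breaks. The double bonds shift around the ring: C8-O2 rises to a double bond, C6-C9 rises to a double bond, C5-C8 drops to a single bond, and C9-C4 drops to a single bond.

The product is `C=C(CCC=O)[Si](C)(C)C`, labelled `C[Si](C)(C)[C:9](=[CH2:6])[CH2:4][CH2:5][CH:8]=[O:2]`. O2 now sits on C8 as the oxygen of an aldehyde, and C8 keeps its one hydrogen. C5 and C4 have become two methylene groups in a row, a chain running from the aldehyde carbon C8 to C9. C6, once bonded to oxygen, is now the methylene end of the alkene. The trimethylsilyl group stays on C9 throughout, so in the product it sits on an alkene carbon again, with the methylene end C6 on one side and the chain to the aldehyde on the other. The molecule stays in one piece: the oxygen has gone from an ether to a carbonyl group.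

For this reaction's class there is a card, counted over 55 reactions that we computed ourselves; as drawn, each is a Claisen-type [3,3]-sigmatropic rearrangement of an allyl vinyl or allyl aryl ether, sulfide or amine, and each has a path that joins its two ends; all of them are computed here along the path that passes through a chair-shaped saddle point, and start from a 5-substituted allyl vinyl ether.

A barrier counts from the minimum at the reactant end of the path; all energies are electronic, at ωB97M-V/def2-TZVP//B3LYP-D3(BJ)/def2-SVP in the gas phase.

The card's median barrier is 30.3 kcal/mol, and eight of ten of its barriers lie between 26.8 kcal/mol and 32.8 kcal/mol.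

How far such an estimate carries, the members show: left out in turn and given the median of the others, they are missed by 1.9 kcal/mol on the mean; for 62% of them the estimate lies within two kcal/mol.

The card's estimate for this reaction, made without it, comes to 30.3 kcal/mol.

Its calculated barrier is 32.2 kcal/mol.

Against the card's middle eight tenths this barrier lies inside the span.

The estimate missed by 1.9 kcal/mol, too low; that is about as large as the card's mean error of 1.9 kcal/mol.

At the saddle point, for C5-C4 eight of ten of the card's reactions have 2.24 Å to 2.38 Å, the card estimates 2.32 Å, and the calculation gives 2.34 Å; for O2-C6 eight of ten of the card's reactions have 1.82 Å to 1.93 Å, the card estimates 1.90 Å, and the calculation gives 1.92 Å.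

By how far its bonds have changed, this is a central transition state.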